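When this cyanate rearranges to an alkene, how high is the barrier to each alkene it can give?

Let us begin with the drawing, before any energy. The starting material is `CC(C)C[C@@H:1]([CH:6]=[CH2:9])[O:3][C:2]#[N:5]`. C1 is a stereocentre, and it carries four things: a hydrogen, an isobutyl group, the oxygen O3 and the vinyl group made of C6 and C9. O3 in turn is bonded to C2, and C2 is triply bonded to N5, so a cyano group stands on the oxygen. C9 is the methylene end of the vinyl group, and it carries only its two hydrogens.

Now follow the atoms round. From C1 the chain runs through C6 to C9 on one side and through O3 and C2 to N5 on the other, so C9 and N5 are the two ends of a chain of six atoms. Both routes do the same work on the bonds. N5-C9 forms and O3-C1 breaks. C1-C6 rises to a double bond and C6-C9 drops to a single bond. C2-O3 rises to a double bond, and N5-C2 goes from triple to double, which leaves an isocyanate group on C9. The full change is `CC(C)C[C@@H:1]([CH:6]=[CH2:9])[O:3][C:2]#[N:5]>>CC(C)C/[CH:1]=[CH:6]\[CH2:9][N:5]=[C:2]=[O:3]`. At the transition state of each route the reacting atoms form a ring of six atoms.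

What separates the routes is the arrangement around the new double bond, C1-C6. One route gives the Z-alkene `CC(C)C/[CH:1]=[CH:6]\[CH2:9][N:5]=[C:2]=[O:3]`, the other the E-alkene `CC(C)C/[CH:1]=[CH:6]/[CH2:9][N:5]=[C:2]=[O:3]`. In the Z-alkene the isobutyl group and C9 lie on the same side of C1-C6, and in the E-alkene they lie on opposite sides.

What should one expect from the structures alone? The forecaster pictured a chair-like fold at the allyl end of the ring. The forecaster reasoned that the isobutyl group would sit pseudo-equatorial on the route to the E-alkene and pseudo-axial on the route to the Z-alkene. It reasoned that the pseudo-axial group would lean over the ring toward C9 and the cyanate part. It judged that this placement would carry a real cost. The forecaster expected that the E-alkene path would have the lower barrier, and it guessed a size for the gap between the two barriers.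

Before any figure, one convention: barriers are counted from the reactant at its lowest located minimum; unless something else is named they are given in electronic energy, in the gas phase, at ωB97M-V/def2-TZVP//B3LYP-D3(BJ)/def2-SVP. On the direction of the gap, the blind forecast that the E-alkene path would have the lower barrier holds: the barrier in electronic energy above the reactant at its lowest located minimum at ωB97M-V/def2-TZVP//B3LYP-D3(BJ)/def2-SVP in the gas phase on the E-alkene path, 18.1 kcal/mol, is lower than that on the Z-alkene path, 20.2 kcal/mol. The blind forecast of 2.5 kcal/mol for the gap by which the E-alkene path would lie below the other, both barriers taken in electronic energy above the reactant at its lowest located minimum at ωB97M-V/def2-TZVP//B3LYP-D3(BJ)/def2-SVP in the gas phase, came out 0.4 kcal/mol too large, which counts as a hit.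

Now set the two routes side by side. The E-alkene path is favoured over the Z-alkene path, of the paths computed. In the calculation, the barrier in electronic energy above the reactant at its lowest located minimum at ωB97M-V/def2-TZVP//B3LYP-D3(BJ)/def2-SVP in the gas phase of the E-alkene path lies 2.1 kcal/mol below that of the Z-alkene path.

Turn next from the barriers to the two ends of the reaction, the cyanate and each alkene. The reaction energy in electronic energy between the separate, relaxed molecules of the two sides at ωB97M-V/def2-TZVP//B3LYP-D3(BJ)/def2-SVP in the gas phase on the E-alkene path, -25.1 kcal/mol, is lower than that on the Z-alkene path, -24.0 kcal/mol.

Then come the transition states themselves. One definition first: by bond order is meant the Wiberg bond order in the IAO basis, at B3LYP-D3(BJ)/def2-SVP. The question now is how far each of the two bonds has come, N5-C9 on the forming side and O3-C1 on the breaking side. For the place on the path, the transition state is early in both paths. Looking at the two bonds in turn, at the Z-alkene transition state, O3-C1 is further along than N5-C9. The second route repeats the question, and at the E-alkene transition state, O3-C1 is further along than N5-C9. Set side by side, the two paths are about the same in the N5-C9 distance, the O3-C1 distance, the mean share of their change in bond order that the two forming and breaking bonds have made and the synchronicity, all at the transition state.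

One figure remains for you to lay beside the barriers above. The barrier in electronic energy above the reactant at its lowest located minimum at B3LYP-D3(BJ)/def2-SVP in the gas phase on the E-alkene path, 13.3 kcal/mol, is lower than that on the Z-alkene path, 15.1 kcal/mol.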